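A: Start from the drawing, `C1CCN([C@@H:8]([CH2:7][CH:1]=[CH2:3])[CH:9]=[CH2:2])C1`. C8 carries the pyrrolidine nitrogen, a hydrogen, the vinyl group C9 and C2, and the methylene C7. C7 leads on to the second vinyl group, C1 and C3.

B: So six carbons in a row, with a terminal alkene at each end. Which bonds have to change to reach `C1CCN(/[CH:8]=[CH:9]/[CH2:2][CH2:3][CH:1]=[CH2:7])C1`?

A: C3-C2 forms and C7-C8 breaks. C1-C7 rises to a double bond and C8-C9 rises to a double bond. C3-C1 drops to a single bond, and C9-C2 drops to a single bond. At the transition state the reacting atoms form a ring of six atoms, a chair.

B: What would one expect from the nitrogen on C8?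

A: The forecaster reasoned that the lone pair could spread into the allylic fragment that develops as C7-C8 loosens. It reasoned that this should stabilise the transition state. The barrier was therefore expected to lie clearly below that of a hexadiene without substituents.

B: And the energy of the reaction?

A: The forecaster argued that the product alkene with two substituents should be the more stable kind. It thought that conjugation of the lone pair with the new double bond would add to that. The step was expected to be comfortably exothermic.

B: Then fix the convention.

A: Here it is: unless something else is named, an energy here is an electronic energy at ωB97M-V/def2-TZVP on geometries from B3LYP-D3(BJ)/def2-SVP in the gas phase, and a barrier is counted from the reactant at its lowest located minimum. For the chair saddle point the result is a 36.3 kcal/mol barrier in electronic energy above the reactant at its lowest located minimum at ωB97M-V/def2-TZVP//B3LYP-D3(BJ)/def2-SVP in the gas phase.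

B: The blind forecast of 27.0 kcal/mol for the barrier in electronic energy above the reactant at its lowest located minimum at ωB97M-V/def2-TZVP//B3LYP-D3(BJ)/def2-SVP in the gas phase came out 9.3 kcal/mol too low.

A: Across the whole step the calculation has a reaction energy in electronic energy between the separate, relaxed molecules of the two sides at ωB97M-V/def2-TZVP//B3LYP-D3(BJ)/def2-SVP in the gas phase that comes to -5.2 kcal/mol. On that quantity, the blind forecast of -9.0 kcal/mol for the reaction energy in electronic energy between the separate, relaxed molecules of the two sides at ωB97M-V/def2-TZVP//B3LYP-D3(BJ)/def2-SVP in the gas phase came out 3.8 kcal/mol too low.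

B: Now the kinds of energy. What is zero-point energy, briefly?

A: It is the vibrational energy that a molecule keeps even in its lowest vibrational state. With it included one gets a 35.2 kcal/mol barrier in electronic energy with zero-point energy above the reactant at its lowest located minimum at ωB97M-V/def2-TZVP//B3LYP-D3(BJ)/def2-SVP in the gas phase.

B: Next the thermal terms.

A: The enthalpy version is a 34.6 kcal/mol barrier in enthalpy above the reactant at its lowest located minimum at ωB97M-V/def2-TZVP//B3LYP-D3(BJ)/def2-SVP in the gas phase. The harmonic free energy version is a 36.7 kcal/mol barrier in free energy (harmonic, 1 atm) above the reactant at its lowest located minimum at ωB97M-V/def2-TZVP//B3LYP-D3(BJ)/def2-SVP in the gas phase.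

B: And with the low modes treated otherwise, at the other standard state?

A: That is a 36.0 kcal/mol barrier in free energy (low modes after Grimme, 1 M) above the reactant at its lowest located minimum at ωB97M-V/def2-TZVP//B3LYP-D3(BJ)/def2-SVP in the gas phase.

B: Last, other levels on the same geometries.

A: Keeping the structures of the saddle point and of the minima on both sides as B3LYP-D3(BJ)/def2-SVP gave them, the barrier in electronic energy above the reactant at its lowest located minimum in the gas phase is 26.7 kcal/mol at B3LYP-D3(BJ)/def2-SVP, 29.7 kcal/mol at B3LYP/6-31G(d), 33.4 kcal/mol at M06-2X/def2-TZVP and 36.3 kcal/mol at ωB97M-V/def2-TZVP.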